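`CC(C)(C)[CH:2]=[C:3]=O.CC(Cl)=[C:6]=[O:1]`

The bonds at stake run between the atoms labelled C2, C3, C6 and O1 in `CC(C)(C)[CH:2]=[C:3]=O.CC(Cl)=[C:6]=[O:1]>>C/C(Cl)=[C:6]1\[C@@H:2](C(C)(C)C)[C:3](=O)[O:1]1`. As drawn, from left to right, this step is a [2+2] cycloaddition of two ketenes to a 4-alkylidene beta-lactone (the diketene type). The molecule on the left of the drawing is a ketene with a tert-butyl group. Its C2 bears that group and one hydrogen and is double-bonded to C3, and C3 carries an unlabelled oxygen by a double bond. The second molecule is a ketene as well, and here the labelled oxygen is the ketene oxygen: O1 is double-bonded to C6. The other double bond at C6 goes to an unlabelled carbon that bears a methyl group and a chlorine atom. That carbon and its double bond appear on both sides of the drawing, and neither is among the changes. Neither molecule has a ring on the left side.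

Two bonds form, and no bond is drawn as breaking outright. C2-C6 forms, a new bond from the carbon bearing the tert-butyl group to the carbon of the chloro ketene that bears oxygen. C3-O1 forms, a new bond from the carbonyl carbon of the tert-butyl ketene to the oxygen of the chloro ketene. C2-C3 drops to a single bond. C6-O1 drops to a single bond.

What is new in the product is a four-membered ring of C2, C3, O1 and C6. In that ring C3 is a lactone carbonyl carbon, C2 is a stereocentre with its hydrogen and tert-butyl group, and C6 keeps its double bond to the carbon bearing methyl and chlorine, now outside the ring.

Counted from the separated molecules; in this class two molecules meet at the saddle point; all at B3LYP-D3(BJ)/def2-SVP, geometries and harmonic frequencies too, as ideal gases at 298.15 K and 1 atm each. From electronic to Gibbs free energy a barrier adds three changes: zero-point energy, thermal enthalpy, and entropy times minus the temperature. This reaction's barrier: 18.5 kcal/mol in electronic energy, 32.7 kcal/mol in free energy; the correction is +14.2 kcal/mol. By itself the entropy term is +13.5 kcal/mol: two molecules that moved freely are one unit at the saddle point, and that motion is now vibration. 272 reactions of the class are counted: their median correction is +14.0 kcal/mol, and four of five run from +13.1 kcal/mol to +14.9 kcal/mol; here it lies inside that range. For a further reaction of the class: its electronic barrier plus 14.0 kcal/mol, margin 0.9 kcal/mol: enough in at least four of five counted reactions. Here: 18.5 kcal/mol plus 14.0 kcal/mol makes 32.5 kcal/mol, against 32.7 kcal/mol computed: 0.2 kcal/mol apart, inside the margin.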